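Let us take the bonds that change in `CC(=O)OC[C:2](=[CH2:7])[CH-:9][N+:8]#[C:5]C>>CC(=O)OC[C:2]1=[CH:9][N:8]=[C:5](C)[CH2:7]1`. C5-C7 forms, joining the methylene end C7 to C5, the carbon that bears the methyl group. C2-C7 drops to a single bond. C9-C2 rises to a double bond. C5-N8 is drawn triple on the left and double on the right. On the left, C9 carries a negative formal charge and N8 a positive one; on the right, both formal charges are gone. The open chain becomes a five-membered ring, and the ester group comes along on its side arm.

As drawn, from left to right, this step is a 1,5-electrocyclisation of a C-vinyl nitrile ylide.

What do we want to know from here? How high is the barrier, and from which starting point do we count it? What happens to that number when we keep the geometries and change the level of theory? And what happens to it when we place the molecule in a continuum?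

We need a convention before any energy goes on the board: the level is ωB97M-V/def2-TZVP//B3LYP-D3(BJ)/def2-SVP in the gas phase and the energies are given in electronic energy, unless something else is named; a barrier is counted from the reactant at its lowest located minimum. The climb comes out as a 12.5 kcal/mol barrier in electronic energy above the reactant at its lowest located minimum at ωB97M-V/def2-TZVP//B3LYP-D3(BJ)/def2-SVP in the gas phase.

Only one molecule takes part, so we have no separated partners to count from. The path has an end of its own, and the reactant at that end is a starting point too. From there the calculation has a 9.9 kcal/mol barrier in electronic energy above the minimum at the reactant end of the path at ωB97M-V/def2-TZVP//B3LYP-D3(BJ)/def2-SVP in the gas phase.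

Now we hold the structures still and go through the levels. With the saddle point and the minima on both sides kept as optimised at B3LYP-D3(BJ)/def2-SVP, the barrier in electronic energy above the reactant at its lowest located minimum in the gas phase comes to 16.1 kcal/mol at B3LYP-D3(BJ)/def2-SVP, 15.2 kcal/mol at M06-2X/6-311+G(d,p), 13.4 kcal/mol at PBE0-D3(BJ)/def2-TZVP, 13.4 kcal/mol at ωB97X-D/6-311+G(d,p) and 12.5 kcal/mol at ωB97M-V/def2-TZVP.

Next we read each level against the one that produced the geometries. Set against B3LYP-D3(BJ)/def2-SVP, M06-2X/6-311+G(d,p)//B3LYP-D3(BJ)/def2-SVP moves the barrier, counted from the reactant at its lowest located minimum, by 0.9 kcal/mol, which counts as about the same, both in electronic energy in the gas phase. Next, set against B3LYP-D3(BJ)/def2-SVP, PBE0-D3(BJ)/def2-TZVP//B3LYP-D3(BJ)/def2-SVP lowers the barrier, counted from the reactant at its lowest located minimum, by 2.7 kcal/mol, both in electronic energy in the gas phase. Likewise, set against B3LYP-D3(BJ)/def2-SVP, ωB97X-D/6-311+G(d,p)//B3LYP-D3(BJ)/def2-SVP lowers the barrier, counted from the reactant at its lowest located minimum, by 2.7 kcal/mol, both in electronic energy in the gas phase.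

Two media remain on our list, each treated with two continuum models. Going from the gas phase to a conductor-like polarizable continuum model of toluene at B3LYP-D3(BJ)/def2-SVP, in electronic energy, moves the barrier, counted from the reactant at its lowest located minimum, by 1.0 kcal/mol, which counts as about the same. With the second model of that medium, going from the gas phase to the SMD (solvation model based on density) continuum model of toluene at B3LYP-D3(BJ)/def2-SVP, in electronic energy, moves the barrier, counted from the reactant at its lowest located minimum, by 0.7 kcal/mol, which counts as about the same. Turning to the other medium, going from the gas phase to a conductor-like polarizable continuum model of acetonitrile at B3LYP-D3(BJ)/def2-SVP, in electronic energy, lowers the barrier, counted from the reactant at its lowest located minimum, by 1.8 kcal/mol. Likewise, going from the gas phase to the SMD (solvation model based on density) continuum model of acetonitrile at B3LYP-D3(BJ)/def2-SVP, in electronic energy, lowers the barrier, counted from the reactant at its lowest located minimum, by 1.9 kcal/mol.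

That leaves the place where the step leads, the closed ring. The step has a -43.3 kcal/mol reaction energy in electronic energy between the minima at the two ends of the path at B3LYP-D3(BJ)/def2-SVP in the gas phase. The path closes on a -52.0 kcal/mol reaction energy in electronic energy between the minima at the two ends of the path at ωB97M-V/def2-TZVP//B3LYP-D3(BJ)/def2-SVP in the gas phase.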